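How high is the barrier when `C[C:10]1=[CH:4][C@@:11]2(C(F)(F)F)[CH:6]=[CH:7][C@@H:3]1[C:8](=O)[O:5]2>>O=[C:8]=[O:5].C[c:10]1[cH:3][cH:7][cH:6][c:11](C(F)(F)F)[cH:4]1` runs, and what does its transition state look like?

The forecaster's first thought on seeing these structures was that the bridge would leave as carbon dioxide and that the six remaining ring carbons would end up as a benzene ring.

As drawn, from left to right, this step is a retro-Diels-Alder loss of carbon dioxide from the bicyclic adduct of a 2-pyrone and an alkyne.

Read the reactant slowly. It has a six-membered carbon ring. That ring runs through C3, C10, C4, C11, C6 and C7 and closes back on C3. It holds two double bonds, C10-C4 and C7-C6. C10 carries the methyl group and C11 carries the trifluoromethyl group. C3 and C11 are the bridgeheads, spanned by a bridge of two atoms, the carbonyl carbon C8 and the oxygen O5. C3 is joined to C8, and C11 is joined to O5. These are the two bonds that break, C3-C8 and C11-O5. On the product side the two bridge atoms have left as carbon dioxide, and C10 and C11 stand in a benzene ring with C4 between them.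

The forecaster assumed that a ring like this would give up carbon dioxide on mild heating, and it judged the barrier from that. It thought the two breaking bonds should differ. The forecaster pictured C3-C8 as a carbon-carbon bond to the carbonyl carbon and C11-O5 as a carbon-oxygen bond to a quaternary bridgehead. The forecaster reasoned that the trifluoromethyl group would disfavour positive charge on C11. It reasoned that O5 would be a good leaving partner, and it expected the departing unit to carry negative charge comfortably. It expected C11-O5 to be stretched more than C3-C8 at the transition state. The forecaster expected a strongly exothermic step with the new ring developing as the bonds lengthen. It concluded that the transition state should be early, with relatively short stretches in both bonds.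

Now to the saddle point itself. In the calculation it carries a single imaginary frequency of 547i cm-1.

Start with the carbon-carbon bond: the path opens with a C3-C8 distance of 1.55 Å at the reactant end of the path and reaches a C3-C8 distance of 1.74 Å at the transition state. The forecast of 1.90 Å for C3-C8 is 0.16 Å longer than the calculated value.

The carbon-oxygen bond starts from a C11-O5 distance of 1.46 Å at the reactant end of the path and arrives at a C11-O5 distance of 1.93 Å at the transition state. The forecast of 2.05 Å for C11-O5 is 0.12 Å longer than the calculated value and counts as a hit.

Lengths tell how far apart the atoms stand, and bond orders tell how much of each bond is left. By bond order is meant the Wiberg bond order in the IAO basis, by charge the IAO charge, at B3LYP-D3(BJ)/def2-SVP. The saddle point has a C3-C8 bond order of 0.66 at the transition state and a C11-O5 bond order of 0.44. Measured as progress, C3-C8 has covered 27% of the way to its product bond order, and C11-O5 has covered 51% of the way to its product bond order. The two breaking bonds have made 39% of their change in bond order on average, with a synchronicity of 0.70 at the transition state. Turning to the position of the saddle point, the blind forecast that the transition state would be early holds: the saddle point is early.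

Along the path the bonds change in one stage, and along the path C3-C8 lags behind C11-O5. The motion across the saddle point can be followed as well. C3-C8 makes up 49% of the stretching of the two breaking bonds in the imaginary mode, and C11-O5 makes up 51% of the stretching of the two breaking bonds in the imaginary mode.

The carbon ring deserves a look too. Its two drawn double bonds stand at a C7-C6 bond order of 1.72 at the transition state and a C10-C4 bond order of 1.66. Around C3 the saddle point has a C3-C7 bond order of 1.10 and a C3-C10 bond order of 1.07. Around C11 it has a C6-C11 bond order of 1.15 and a C11-C4 bond order of 1.17. In the departing bridge there is an O5-C8 bond order of 1.39.

That leaves the energies. Unless something else is named, an energy here is an electronic energy at ωB97M-V/def2-TZVP on geometries from B3LYP-D3(BJ)/def2-SVP in the gas phase, and a barrier is counted from the minimum at the reactant end of the path. The whole step comes with a -47.3 kcal/mol reaction energy in electronic energy between the minima at the two ends of the path at ωB97M-V/def2-TZVP//B3LYP-D3(BJ)/def2-SVP in the gas phase. For the climb to the saddle point, the calculation arrives at a barrier in electronic energy above the minimum at the reactant end of the path at ωB97M-V/def2-TZVP//B3LYP-D3(BJ)/def2-SVP in the gas phase that comes to 20.3 kcal/mol. The blind forecast of 28.0 kcal/mol for the barrier in electronic energy above the minimum at the reactant end of the path at ωB97M-V/def2-TZVP//B3LYP-D3(BJ)/def2-SVP in the gas phase lies 7.7 kcal/mol over the calculated value.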